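Start with what sits on the atoms as drawn. In `CO[C:9](=O)[CH-:2]S(C)(=O)=O` the negative charge stands on C2, which carries a methyl sulfonyl group and C9, the carbonyl carbon of a methyl ester. In `CN[C:3](=O)[CH:8]=[CH2:4]` C4 is the methylene end of a double bond to C8, and C8 is bonded to C3, the carbonyl carbon of a methylamide group. Written out, the step is `CO[C:9](=O)[CH-:2]S(C)(=O)=O.CN[C:3](=O)[CH:8]=[CH2:4]>>CN/[C:3]([O-])=[CH:8]/[CH2:4][C@H:2](S(C)(=O)=O)[C:9](=O)OC`. The step drawn here, read from left to right, is a conjugate addition to an unsaturated carbonyl compound. In the same step C2-C4 forms, C4-C8 and the carbonyl bond of C3 each drop to a single bond and C8-C3 rises to a double bond, with the negative charge drawn on the oxygen of C3.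

How high is the barrier to this? Which kind of energy is being quoted, and where does the count begin? Where does the step end up?

What follows is electronic energy at ωB97M-V/def2-TZVP on geometries from B3LYP-D3(BJ)/ma-def2-SVP (with p functions on hydrogen) in a conductor-like polarizable continuum model of dimethyl sulfoxide wherever nothing else is named, with each barrier counted from the separated molecules; the geometries were optimised in that medium too. The step then carries a barrier in electronic energy above the separated molecules at ωB97M-V/def2-TZVP//B3LYP-D3(BJ)/ma-def2-SVP (with p functions on hydrogen) in a conductor-like polarizable continuum model of dimethyl sulfoxide that comes to 14.7 kcal/mol.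

Now go through the kinds of energy one at a time. Zero-point energy is the vibrational energy that every molecule keeps even at absolute zero. With that term included, the calculation gives a barrier in electronic energy with zero-point energy above the separated molecules at ωB97M-V/def2-TZVP//B3LYP-D3(BJ)/ma-def2-SVP (with p functions on hydrogen) in a conductor-like polarizable continuum model of dimethyl sulfoxide that comes to 15.9 kcal/mol. The next entry is a barrier in enthalpy above the separated molecules at ωB97M-V/def2-TZVP//B3LYP-D3(BJ)/ma-def2-SVP (with p functions on hydrogen) in a conductor-like polarizable continuum model of dimethyl sulfoxide that comes to 15.5 kcal/mol. Then comes a barrier in free energy (harmonic, 1 atm) above the separated molecules at ωB97M-V/def2-TZVP//B3LYP-D3(BJ)/ma-def2-SVP (with p functions on hydrogen) in a conductor-like polarizable continuum model of dimethyl sulfoxide that comes to 28.7 kcal/mol. A separate treatment of the low modes leaves a barrier in free energy (low modes after Grimme, 1 atm) above the separated molecules at ωB97M-V/def2-TZVP//B3LYP-D3(BJ)/ma-def2-SVP (with p functions on hydrogen) in a conductor-like polarizable continuum model of dimethyl sulfoxide that comes to 29.7 kcal/mol. The standard state is the last choice here, and for the harmonic treatment it leaves a barrier in free energy (harmonic, 1 M) above the separated molecules at ωB97M-V/def2-TZVP//B3LYP-D3(BJ)/ma-def2-SVP (with p functions on hydrogen) in a conductor-like polarizable continuum model of dimethyl sulfoxide that comes to 26.8 kcal/mol. With the low modes treated after Grimme, the same choice leaves a barrier in free energy (low modes after Grimme, 1 M) above the separated molecules at ωB97M-V/def2-TZVP//B3LYP-D3(BJ)/ma-def2-SVP (with p functions on hydrogen) in a conductor-like polarizable continuum model of dimethyl sulfoxide that comes to 27.8 kcal/mol.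

What about the start of the count? The other starting point gives the step a barrier in electronic energy above the complex of the two partners at ωB97M-V/def2-TZVP//B3LYP-D3(BJ)/ma-def2-SVP (with p functions on hydrogen) in a conductor-like polarizable continuum model of dimethyl sulfoxide that comes to 17.9 kcal/mol. The same start also carries a barrier in free energy (low modes after Grimme, 1 M) above the complex of the two partners at ωB97M-V/def2-TZVP//B3LYP-D3(BJ)/ma-def2-SVP (with p functions on hydrogen) in a conductor-like polarizable continuum model of dimethyl sulfoxide that comes to 20.6 kcal/mol. The gap between the two starting points has a figure of its own. Counted from the complex of the two partners the barrier in electronic energy at B3LYP-D3(BJ)/ma-def2-SVP (with p functions on hydrogen) in a conductor-like polarizable continuum model of dimethyl sulfoxide is 3.8 kcal/mol higher than counted from the separated molecules. One caution: in a basis of this size each partner borrows the other's basis functions once the two are close, which lowers the complex and the transition state by a few kcal/mol against the separated molecules (basis-set superposition).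

Where does the step lead? The calculation finds a reaction energy in electronic energy between the minima at the two ends of the path at ωB97M-V/def2-TZVP//B3LYP-D3(BJ)/ma-def2-SVP (with p functions on hydrogen) in a conductor-like polarizable continuum model of dimethyl sulfoxide that comes to 4.5 kcal/mol. The path shows a reaction energy in electronic energy between the minima at the two ends of the path at B3LYP-D3(BJ)/ma-def2-SVP (with p functions on hydrogen) in a conductor-like polarizable continuum model of dimethyl sulfoxide that comes to 5.4 kcal/mol.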